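Question: for the shift of the amino group in `C/[CH:3]=[C:5](\C)[C:9](O)(O)[NH2:6]` to give `C[CH:3]([C:5](C)=[C:9](O)O)[NH2:6]`, what would a reader of the structures alone forecast for the transition state and the barrier, and what does the calculation give on each point?

The forecaster could see the two drawn structures, the list of bonds that change, and the method and medium that were to be used. It could not see any energy, any distance or any bond order. The drawn structures say this much. N6 sits on C9, a carbon that also bears two hydroxyl groups and is joined to C5. C5 carries a methyl group and is doubly bonded to C3, which carries a methyl group and one hydrogen. In the product N6 stands on C3. C3-N6 forms. C9-N6 breaks. C3-C5 drops to a single bond. C9-C5 rises to a double bond. Nothing else changes, so the step is a rearrangement within one molecule, and the reacting atoms C3, C5, C9 and N6 form a ring of four atoms at the transition state.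

The forecaster reasoned that such a shift of a neutral group should be difficult, because the migrating nitrogen would have to be partly bonded to both ends of the three-carbon unit with poor overlap. It thought that the lone pair on nitrogen could help, and that the transition state might look in part like an allyl cation paired with an amide-like fragment. The forecaster argued that the two hydroxyl groups on C9 would support positive charge there, so that the bond from C9 to nitrogen should weaken readily. The methyl groups on C3 and C5 were expected to support cation character as well. The forecaster concluded that these effects should bring the cost down, but that the amide-like fragment would be a poor leaving partner. As to the position of the transition state, the forecaster judged that reactant and product should be close in energy, so that the transition state should be central. Both partial bonds to nitrogen were expected to be stretched beyond a normal single bond. The forecaster expected C3-N6 to be the shorter of the two, because the hydroxyl-bearing C9 should release nitrogen more willingly.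

Now the calculation, beginning with the geometry. At the start of the path the optimised structure has a C9-N6 distance of 1.45 Å at the reactant end of the path. The new bond comes first in the saddle-point geometry, which shows a C3-N6 distance of 2.28 Å at the transition state. On that distance, the forecast of 2.05 Å for C3-N6 is 0.23 Å shorter than the calculated value. The other bond to nitrogen is found with a C9-N6 distance of 2.29 Å. The forecast of 2.12 Å for C9-N6 is 0.17 Å shorter than the calculated value. The saddle point has a single imaginary frequency of 530i cm-1.

The next question is how far the two bonds to nitrogen have come. A word on definitions is needed here: charges are IAO charges and bond orders are Wiberg bond orders in the IAO basis, at B3LYP-D3(BJ)/def2-SVP. In these terms C3-N6 has made 39% of its change in bond order at the transition state, and C9-N6 has made 67% of its change in bond order. For the pair, the two forming and breaking bonds have made 53% of their change in bond order on average. As regards the place of the saddle point on the path, the blind forecast that the transition state would be central holds: the transition state is central.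

What remains is the height of the climb. By way of convention, what follows is electronic energy at ωB97M-V/def2-TZVP on geometries from B3LYP-D3(BJ)/def2-SVP in the gas phase wherever nothing else is named, with each barrier counted from the minimum at the reactant end of the path. The two ends of the path are separated by a reaction energy in electronic energy between the minima at the two ends of the path at ωB97M-V/def2-TZVP//B3LYP-D3(BJ)/def2-SVP in the gas phase that comes to 8.7 kcal/mol. At this level the step is more uphill than the forecaster expected in judging reactant and product close in energy. For the shift of N6 the computation yields a barrier in electronic energy above the minimum at the reactant end of the path at ωB97M-V/def2-TZVP//B3LYP-D3(BJ)/def2-SVP in the gas phase that comes to 76.4 kcal/mol. Set against this number, the blind forecast of 42.0 kcal/mol for the barrier in electronic energy above the minimum at the reactant end of the path at ωB97M-V/def2-TZVP//B3LYP-D3(BJ)/def2-SVP in the gas phase lies 34.4 kcal/mol under the calculated value.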